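Which bonds change when this nitrone meets this small-ring alkene, and how firm is the barrier that a calculation gives for the step?

Let us begin from the structures, with the step as drawn: `C=CC[N+:6](=[CH2:9])[O-:3].C1[CH:7]=[CH:5]1>>C=CC[N:6]1[CH2:9][C@@H:7]2C[C@@H:5]2[O:3]1`.

As drawn, from left to right, this step is a 1,3-dipolar cycloaddition of a nitrone to an alkene.

Start with what sits at the reacting atoms. In the nitrone `C=CC[N+:6](=[CH2:9])[O-:3]` the reacting atoms run C9, N6, O3. C9 is a methylene end: it bears two hydrogens and is joined to N6 by a double bond. N6 bears the formal positive charge and, as its third substituent, an allyl group, a methylene carbon that carries a vinyl end. O3 bears the formal negative charge and is joined by a single bond to N6 alone.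

The alkene `[CH:5]1=[CH:7]C1` is a ring of three carbons. C7 and C5 each bear one hydrogen, they are joined by the double bond, and both are bonded to the unlabelled methylene carbon that closes the ring. No further group sits on either alkene carbon.

Now the changes. Two bonds form: C9-C7 and O3-C5. In the same step C9-N6 drops to a single bond, and C7-C5 drops to a single bond. At the saddle point the reacting atoms form a ring of five atoms, and the transition state is endo.

The product `C=CC[N:6]1[CH2:9][C@@H:7]2C[C@@H:5]2[O:3]1` holds a new five-membered ring containing N6 and O3, fused at C7-C5 to the three-membered ring. The formal charges on N6 and O3 are gone, and N6 still bears the allyl group with its vinyl end intact.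

Counted from the complex of the two partners: electronic energies, gas phase, geometries from B3LYP-D3(BJ)/def2-SVP throughout. From the separated molecules this step's barrier at B3LYP-D3(BJ)/def2-SVP reads 1.8 kcal/mol; they first bind to a complex 5.4 kcal/mol below them, and from that complex the barriers here are counted. The depth of the complex is no sharp number here: in a double-zeta basis close partners borrow each other's basis functions, and that lowers both the complex and the transition state by a few kcal/mol against the separated molecules. This step's barrier reads 7.2 kcal/mol at B3LYP-D3(BJ)/def2-SVP and 10.0 kcal/mol at ωB97M-V/def2-TZVP, a move by +2.8 kcal/mol. The 386 steps of its class computed alike show +2.8 kcal/mol in the median for that change, eight of ten between +1.4 kcal/mol and +4.1 kcal/mol: this step lies inside that span. The barrier at B3LYP-D3(BJ)/def2-SVP with the class's median added came within 1.4 kcal/mol of the barrier at ωB97M-V/def2-TZVP in eight of ten or more of these steps: allow for as much on a next step of the class. For this step too the sum came within the allowance: 10.0 kcal/mol, 0.0 kcal/mol from its barrier at ωB97M-V/def2-TZVP; without the median added the miss is 2.8 kcal/mol; this step is one of the 386 steps counted.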